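In `C/[N:4]=[CH:7]/c1cccc(C)c1`, the imine partner, the carbon C7 carries one hydrogen and a phenyl ring with a methyl group in the meta position, and the nitrogen N4 carries a methyl group. In `[CH:2]#[N+:5][S-:6]`, the carbon C2 carries one hydrogen alone, and N5 stands between C2 and the terminal sulfur S6, with a formal plus charge on N5 and a formal minus charge on S6. The step as drawn, with the reacting atoms labelled, is `[CH:2]#[N+:5][S-:6].Cc1cccc(/[CH:7]=[N:4]/C)c1>>Cc1cccc([C@@H:7]2[CH:2]=[N:5][S:6][N:4]2C)c1`.

Two bonds form, C2-C7 and S6-N4. C7-N4 drops to a single bond, and C2-N5 drops to a double bond. The product holds a five-membered ring of C7, C2, N5, S6 and N4, with the phenyl ring on C7 and the methyl group on N4, and C7 is a stereocentre as drawn. The step drawn here, read from left to right, is a 1,3-dipolar cycloaddition of a nitrile sulfide to an imine. This way round is computed here as a rival to the other one; whether partners of these two kinds take it in an experiment is not said here.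

The drawing carries no energy. How high is the barrier to this ring closure, and how much energy separates the two sides? The saddle point and the minima on both sides were optimised at B3LYP-D3(BJ)/def2-SVP, the geometry's own level, and each further level named below is a single point on those same geometries. What does the dispersion term contribute, and what do the other levels give for the same structures?

What follows is electronic energy at B3LYP-D3(BJ)/def2-SVP in the gas phase wherever nothing else is named, with each barrier counted from the separated molecules. For this step the calculation finds an 11.1 kcal/mol barrier in electronic energy above the separated molecules at B3LYP-D3(BJ)/def2-SVP in the gas phase. Across the whole step stands a -25.2 kcal/mol reaction energy in electronic energy between the separate, relaxed molecules of the two sides at B3LYP-D3(BJ)/def2-SVP in the gas phase.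

The dispersion term comes off in the next single point, which gives a 19.8 kcal/mol barrier in electronic energy above the separated molecules at B3LYP/def2-SVP//B3LYP-D3(BJ)/def2-SVP in the gas phase. At B3LYP-D3(BJ)/def2-SVP, in electronic energy, the D3(BJ) dispersion term lowers the barrier, counted from the separated molecules, by 8.7 kcal/mol. The same structures then carry a -16.4 kcal/mol reaction energy in electronic energy between the separate, relaxed molecules of the two sides at B3LYP/def2-SVP//B3LYP-D3(BJ)/def2-SVP in the gas phase.

Three levels with other names remain. The first of them gives a 17.2 kcal/mol barrier in electronic energy above the separated molecules at M06-2X/def2-TZVP//B3LYP-D3(BJ)/def2-SVP in the gas phase. Its value for the whole step is a -29.9 kcal/mol reaction energy in electronic energy between the separate, relaxed molecules of the two sides at M06-2X/def2-TZVP//B3LYP-D3(BJ)/def2-SVP in the gas phase. In electronic energy in the gas phase, the change from B3LYP-D3(BJ)/def2-SVP to M06-2X/def2-TZVP//B3LYP-D3(BJ)/def2-SVP raises the barrier, counted from the separated molecules, by 6.1 kcal/mol.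

The remaining two single points share one functional and differ in basis set. For the first of these the calculation has a 16.6 kcal/mol barrier in electronic energy above the separated molecules at ωB97X-D/6-311+G(d,p)//B3LYP-D3(BJ)/def2-SVP in the gas phase. For the whole step it has a -29.4 kcal/mol reaction energy in electronic energy between the separate, relaxed molecules of the two sides at ωB97X-D/6-311+G(d,p)//B3LYP-D3(BJ)/def2-SVP in the gas phase. In electronic energy in the gas phase, the change from B3LYP-D3(BJ)/def2-SVP to ωB97X-D/6-311+G(d,p)//B3LYP-D3(BJ)/def2-SVP raises the barrier, counted from the separated molecules, by 5.5 kcal/mol. The last single point yields a 17.6 kcal/mol barrier in electronic energy above the separated molecules at ωB97X-D/def2-TZVP//B3LYP-D3(BJ)/def2-SVP in the gas phase. Beside it stands a -30.9 kcal/mol reaction energy in electronic energy between the separate, relaxed molecules of the two sides at ωB97X-D/def2-TZVP//B3LYP-D3(BJ)/def2-SVP in the gas phase. In electronic energy in the gas phase, the change from B3LYP-D3(BJ)/def2-SVP to ωB97X-D/def2-TZVP//B3LYP-D3(BJ)/def2-SVP raises the barrier, counted from the separated molecules, by 6.5 kcal/mol.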